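Bonds to track, read off the labels in `CC[C:6](C(=[OH+])[C:5](Cl)=[CH2:9])=[CH2:8]>>CC[C:6]1=C(O)[C+:5](Cl)[CH2:9][CH2:8]1`: C9-C8, C9-C5 and C6-C8. As drawn, from left to right, this step is a Nazarov cyclisation. The reactant is one open chain of five carbons, running C8, C6, an unlabelled central carbon, C5, C9, with a carbon-carbon double bond at each end of the chain. The central carbon holds an oxygen by a double bond, and that oxygen carries a proton and the formal positive charge, so the whole species is a cation. On one side of the central carbon stands C6, which bears an ethyl group and is doubly bonded to the methylene end C8. On the other side stands C5, which bears a chlorine atom and is doubly bonded to the methylene end C9. Each methylene end has two hydrogens and no other substituent. Now the changes. C9-C8 forms, joining the two methylene ends. C9-C5 drops to a single bond. C6-C8 drops to a single bond. No atom leaves: the ethyl group remains on C6, and the proton remains on the oxygen. New in the product is a five-membered ring made of C5, C9, C8, C6 and the central carbon, which now carries a hydroxyl group and a double bond to C6, while C5 bears the chlorine atom and the formal positive charge. Barriers from the reactant at its lowest located minimum, in electronic energy, in the gas phase, on geometries optimised at B3LYP-D3(BJ)/def2-SVP. From M06-2X/def2-TZVP to ωB97M-V/def2-TZVP this step's barrier goes from 13.9 kcal/mol to 13.6 kcal/mol: by -0.3 kcal/mol. In its class, 73 steps computed alike, the same change comes to -0.7 kcal/mol in the median and to between -1.6 kcal/mol and -0.3 kcal/mol in eight of ten: this step lies at the upper edge of that span. For a next step of this class computed alike: add the class's median to the barrier at M06-2X/def2-TZVP and allow for 0.9 kcal/mol: in eight of ten or more of these steps the sum lay that near the barrier at ωB97M-V/def2-TZVP. For this step the sum is 13.2 kcal/mol and the barrier at ωB97M-V/def2-TZVP 13.6 kcal/mol: 0.4 kcal/mol apart, within the allowance; taken as it is, the barrier at M06-2X/def2-TZVP misses that at ωB97M-V/def2-TZVP by 0.3 kcal/mol; this step is one of the 73 steps counted.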